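`C[C:7](=[CH2:2])[C:8](F)=[CH2:5].Brc1ccc(C[CH:9]=[O:6])cc1`

The ring of atoms in which the bonds change has six members at the saddle point, C5, C8, C7, C2, O6 and C9, all labelled in the reaction as drawn: `C[C:7](=[CH2:2])[C:8](F)=[CH2:5].Brc1ccc(C[CH:9]=[O:6])cc1>>C[C:7]1=[C:8](F)[CH2:5][C@H:9](Cc2ccc(Br)cc2)[O:6][CH2:2]1`. On the left stand the diene `[CH2:2]=[C:7](C)[C:8](=[CH2:5])F`, with a methyl group on C7 and a fluorine on C8, and the aldehyde `[O:6]=[CH:9]Cc1ccc(Br)cc1`, with its para-bromobenzyl group on C9. C5 and C2 are the methylene ends of the diene, and C9 and O6 are the two atoms of the aldehyde group. Two bonds form, C5-C9 and C2-O6. C9-O6 drops to a single bond, C5-C8 and C7-C2 drop to single bonds, and C8-C7 rises to a double bond. The product `CC1=C(F)C[C@H](Cc2ccc(Br)cc2)OC1` is a six-membered ring holding one oxygen, with the methyl group and the fluorine on its double bond.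

As drawn, from left to right, this step is a hetero-Diels-Alder reaction of a diene with a heterodienophile.

The saddle point, which is exo, and the minima on both sides were optimised at B3LYP-D3(BJ)/def2-SVP. Two things are open for a chemist planning around this step. How high is the pass on the way to the ring, and how much energy does the whole step release? And how far do those two numbers differ from one level to the next on the very same structures?

Unless something else is named, barriers are counted from the separated molecules and given in electronic energy, in the gas phase, at B3LYP-D3(BJ)/def2-SVP. For the optimised structures, the step carries a barrier of 17.1 kcal/mol in electronic energy above the separated molecules at B3LYP-D3(BJ)/def2-SVP in the gas phase. Reactants and product stand apart by a -29.8 kcal/mol reaction energy in electronic energy between the separate, relaxed molecules of the two sides at B3LYP-D3(BJ)/def2-SVP in the gas phase.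

Every other level here is a single point on those structures. The pass now stands at a barrier of 18.1 kcal/mol in electronic energy above the separated molecules at PBE0-D3(BJ)/def2-TZVP//B3LYP-D3(BJ)/def2-SVP in the gas phase. For the full step, this single point has a -32.9 kcal/mol reaction energy in electronic energy between the separate, relaxed molecules of the two sides at PBE0-D3(BJ)/def2-TZVP//B3LYP-D3(BJ)/def2-SVP in the gas phase. From B3LYP-D3(BJ)/def2-SVP to PBE0-D3(BJ)/def2-TZVP//B3LYP-D3(BJ)/def2-SVP the barrier, counted from the separated molecules, moves by 1.0 kcal/mol: the two values count as about the same; both barriers are in electronic energy in the gas phase.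

The next level keeps the basis set of the optimisation and changes the functional. Here the pass stands at a barrier of 20.1 kcal/mol in electronic energy above the separated molecules at ωB97X-D/def2-SVP//B3LYP-D3(BJ)/def2-SVP in the gas phase. The full step comes with a -35.3 kcal/mol reaction energy in electronic energy between the separate, relaxed molecules of the two sides at ωB97X-D/def2-SVP//B3LYP-D3(BJ)/def2-SVP in the gas phase. From B3LYP-D3(BJ)/def2-SVP to ωB97X-D/def2-SVP//B3LYP-D3(BJ)/def2-SVP the barrier, counted from the separated molecules, rises by 3.0 kcal/mol; both barriers are in electronic energy in the gas phase.

The last level keeps that functional and changes the basis set. On the same structures the pass stands at a barrier of 23.8 kcal/mol in electronic energy above the separated molecules at ωB97X-D/def2-TZVP//B3LYP-D3(BJ)/def2-SVP in the gas phase. The full step now has a -28.7 kcal/mol reaction energy in electronic energy between the separate, relaxed molecules of the two sides at ωB97X-D/def2-TZVP//B3LYP-D3(BJ)/def2-SVP in the gas phase. From B3LYP-D3(BJ)/def2-SVP to ωB97X-D/def2-TZVP//B3LYP-D3(BJ)/def2-SVP the barrier, counted from the separated molecules, rises by 6.7 kcal/mol; both barriers are in electronic energy in the gas phase.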